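The bonds to be made and broken can be read from the drawing: `CC(=O)[N-:9]/[N+:6](C)=[N:4]/C.CC(=O)[C:2]#[CH:1]>>CC(=O)[N:9]1[N:6](C)[N:4](C)[CH:1]=[C:2]1C(C)=O`. The step drawn here, read from left to right, is a 1,3-dipolar cycloaddition of an azimine to an alkyne.

Two bonds have to be made, N4-C1 and N9-C2, and no bond breaks outright. N4-N6 drops to a single bond, and C1-C2 drops to a double bond.

The azimine is a chain of three nitrogens: N9, N6 and N4. N9 carries the formal negative charge and an acetyl group. N6, in the middle, carries the formal positive charge and a methyl group, and it is joined to N4 by a double bond. N4 carries the second methyl group. The other molecule is a terminal alkyne: C1 carries one hydrogen, and C2 carries an acetyl group. The two ends of the nitrogen chain are the atoms that take on new partners. N4 bonds to C1, the alkyne carbon with the hydrogen, and N9 bonds to C2, the alkyne carbon with the acetyl group.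

The product has a new five-membered ring of three nitrogens and two carbons, with the ring's one double bond between C1 and C2. Each ring nitrogen is now neutral and keeps its group, C1 keeps its hydrogen, and C2 keeps its acetyl group.

Both barriers are electronic energies in the gas phase, counted from the complex of the two partners, on geometries from B3LYP-D3(BJ)/def2-SVP. The two molecules first bind to a complex that lies 13.7 kcal/mol below them at B3LYP-D3(BJ)/def2-SVP; the saddle point lies above that complex and 0.1 kcal/mol below the separated molecules: hence the barriers here count from the complex. The depth of the complex is no sharp number here: in a double-zeta basis close partners borrow each other's basis functions, and that lowers both the complex and the transition state by a few kcal/mol against the separated molecules. 13.6 kcal/mol at B3LYP-D3(BJ)/def2-SVP, 16.3 kcal/mol at ωB97M-V/def2-TZVP: this step's barrier moves by +2.7 kcal/mol between the two. That move has a median of +3.1 kcal/mol in its class (304 steps computed alike) and runs from +1.9 kcal/mol to +4.6 kcal/mol in eight of ten: this step lies inside that span. Add the class's median to a barrier at B3LYP-D3(BJ)/def2-SVP: in eight of ten or more of these steps the sum lay within 1.5 kcal/mol of the barrier at ωB97M-V/def2-TZVP; on a next step of the class allow for as much. For this step the sum is 16.7 kcal/mol and the barrier at ωB97M-V/def2-TZVP 16.3 kcal/mol: 0.4 kcal/mol apart, within the allowance; taken as it is, the barrier at B3LYP-D3(BJ)/def2-SVP misses that at ωB97M-V/def2-TZVP by 2.7 kcal/mol; this step is itself among the 304 steps counted.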